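In `c1n[cH:5][n:1][n:6][cH:7]1.c1cncc(C[C:8]#[CH:9])c1>>c1cncc(C[c:8]2[cH:7]cn[cH:5][cH:9]2)c1.[N:6]#[N:1]`, the bonds to make are C7-C8 and C5-C9, and the bonds to break are C7-N6 and N1-C5. The ring of `c1[cH:7][n:6][n:1][cH:5]n1` has six atoms, three of them nitrogen, and N6 is bonded to N1. The alkyne `[CH:9]#[C:8]Cc1cccnc1` brings C8 and C9, and C8 carries the methylene group that links it to the pyridine ring. N6 and N1 leave as `N#N`, and C5, C7, C8 and C9 stand in the new ring of `c1cncc(Cc2ccncc2)c1`. How high is the climb to the saddle point? How far does that height move when the kind of energy, the method or the medium changes, and where does the step end up?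

The step drawn here, read from left to right, is a Diels-Alder reaction of a triazine or pyridazine with an alkyne in which dinitrogen leaves in the same kinetic step. From the saddle point the path followed at this level leads down to the aromatic ring and dinitrogen; at the bicyclic adduct's geometry, far below the saddle point, it crosses a nearly flat shelf, falling only a little, without stopping at a minimum: on this path cycloaddition and loss of dinitrogen are one step.

To put a number on the climb, a convention comes in: unless something else is named, barriers are counted from the separated molecules and given in electronic energy, in the gas phase, at ωB97M-V/def2-TZVP//B3LYP-D3(BJ)/def2-SVP. The calculation finds a barrier that comes to 22.2 kcal/mol above the separated molecules, in electronic energy at ωB97M-V/def2-TZVP//B3LYP-D3(BJ)/def2-SVP in the gas phase. Going beyond the bare electronic number, the same saddle point has a barrier that comes to 23.2 kcal/mol above the separated molecules, in electronic energy with zero-point energy at ωB97M-V/def2-TZVP//B3LYP-D3(BJ)/def2-SVP in the gas phase. Next along the line of energies stands a barrier that comes to 22.6 kcal/mol above the separated molecules, in enthalpy at ωB97M-V/def2-TZVP//B3LYP-D3(BJ)/def2-SVP in the gas phase. Then comes a barrier that comes to 36.8 kcal/mol above the separated molecules, in free energy (harmonic, 1 atm) at ωB97M-V/def2-TZVP//B3LYP-D3(BJ)/def2-SVP in the gas phase.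

The treatment of low modes after Grimme places each vibration's entropy between that of a harmonic oscillator and that of a free rotor, closer to the rotor the softer the vibration, and it keeps zero-point energy and enthalpy harmonic. That treatment yields a barrier that comes to 37.3 kcal/mol above the separated molecules, in free energy (low modes after Grimme, 1 atm) at ωB97M-V/def2-TZVP//B3LYP-D3(BJ)/def2-SVP in the gas phase. A change of standard state brings a barrier that comes to 34.9 kcal/mol above the separated molecules, in free energy (harmonic, 1 M) at ωB97M-V/def2-TZVP//B3LYP-D3(BJ)/def2-SVP in the gas phase. The low-mode treatment on that standard state yields a barrier that comes to 35.4 kcal/mol above the separated molecules, in free energy (low modes after Grimme, 1 M) at ωB97M-V/def2-TZVP//B3LYP-D3(BJ)/def2-SVP in the gas phase.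

Now keep the structures and swap the method used for the energy. In the calculation, one set of structures, the saddle point and the minima on both sides as optimised at B3LYP-D3(BJ)/def2-SVP, gives a barrier in electronic energy above the separated molecules in the gas phase of 18.4 kcal/mol at B3LYP-D3(BJ)/def2-SVP, 26.9 kcal/mol at B3LYP/6-31G(d), 19.1 kcal/mol at M06-2X/6-31G(d), 22.6 kcal/mol at M06-2X/def2-TZVP and 22.2 kcal/mol at ωB97M-V/def2-TZVP. The level used for the geometry serves as the reference for the next three comparisons. Set against B3LYP-D3(BJ)/def2-SVP, B3LYP/6-31G(d)//B3LYP-D3(BJ)/def2-SVP raises the barrier, counted from the separated molecules, by 8.5 kcal/mol; both barriers are in electronic energy in the gas phase. Next, set against B3LYP-D3(BJ)/def2-SVP, M06-2X/6-31G(d)//B3LYP-D3(BJ)/def2-SVP moves the barrier, counted from the separated molecules, by 0.7 kcal/mol: the two values count as about the same; both barriers are in electronic energy in the gas phase. The third comparison is this: set against B3LYP-D3(BJ)/def2-SVP, M06-2X/def2-TZVP//B3LYP-D3(BJ)/def2-SVP raises the barrier, counted from the separated molecules, by 4.2 kcal/mol; both barriers are in electronic energy in the gas phase.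

Last comes the medium, with the continuum models taken one solvent at a time. For the first solvent, going from the gas phase to a conductor-like polarizable continuum model of acetonitrile at B3LYP-D3(BJ)/def2-SVP, in electronic energy, moves the barrier, counted from the separated molecules, by 0.5 kcal/mol: the two values count as about the same, while going from the gas phase to the SMD (solvation model based on density) continuum model of acetonitrile at B3LYP-D3(BJ)/def2-SVP, in electronic energy, raises the barrier, counted from the separated molecules, by 1.8 kcal/mol. For the second solvent, going from the gas phase to a conductor-like polarizable continuum model of toluene at B3LYP-D3(BJ)/def2-SVP, in electronic energy, moves the barrier, counted from the separated molecules, by 0.3 kcal/mol: the two values count as about the same, while going from the gas phase to the SMD (solvation model based on density) continuum model of toluene at B3LYP-D3(BJ)/def2-SVP, in electronic energy, raises the barrier, counted from the separated molecules, by 2.5 kcal/mol.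

The path has a -93.0 kcal/mol reaction energy between the minima at the two ends of the path, in electronic energy at B3LYP-D3(BJ)/def2-SVP in the gas phase. The step shows a -96.0 kcal/mol reaction energy between the minima at the two ends of the path, in electronic energy at ωB97M-V/def2-TZVP//B3LYP-D3(BJ)/def2-SVP in the gas phase.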